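`C=C[C:9](=O)[O:5][CH:7](C)[O:8]O`

What happens to this molecule in this step, and how high is its barrier?

Start with the groups on the reacting atoms. C9 is a carbonyl carbon that carries a vinyl group, and O5 links it to C7. C7 bears a methyl group, one hydrogen and O8, and O8 carries a hydroxyl group through an oxygen-oxygen bond. The step as drawn is `C=C[C:9](=O)[O:5][CH:7](C)[O:8]O>>C[CH:7]=[O:5].C=C[C:9](=O)[O:8]O`.

The bonds that change in this step: a carbon-oxygen bond forms, two carbon-oxygen bonds break and a carbon-oxygen single bond becomes a double bond; the members of its class, steps that start from one molecule, drawn from two public data sets and recomputed here, share this pattern. For the class it counts which bonds change and which of them share an atom, nothing else in the molecule; no member has more than 10 non-hydrogen atoms.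

The reactant `C=C[C:9](=O)[O:5][CH:7](C)[O:8]O` is an ester in which O5 is the single-bonded oxygen, and C7 holds two oxygens, O5 and O8, at one carbon. Now take the labelled bonds one by one. C9-O8 forms, and C9-O5 breaks. C7-O8 breaks as well, and C7-O5 rises to a double bond. At the saddle point, C9, O5, C7 and O8 make up a ring of four atoms. One molecule becomes two. C7 is now the aldehyde carbon of acetaldehyde, `C[CH:7]=[O:5]`, with O5 as its carbonyl oxygen. The new bond C9-O8 makes the second product a peroxy acid, `C=C[C:9](=O)[O:8]O`, with C9 bearing O8 in place of O5.

B3LYP-D3(BJ)/def2-SVP, gas phase, for energies, geometries and harmonic frequencies alike; in this class one molecule passes through the saddle point, and both barriers count from the minimum at the reactant end of the path. Vibrations keep half a quantum each even at absolute zero: the zero-point energy; its change on the way to the saddle point goes into the barrier. This step has an electronic barrier of 53.6 kcal/mol; with zero-point energy it stands at 50.8 kcal/mol: a correction of -2.8 kcal/mol. Counted over 110 of the class's steps, the correction has a median of -2.7 kcal/mol; the middle four fifths reach from -3.4 kcal/mol to -1.6 kcal/mol; the step told here lies inside that range. For a further step of the class: its electronic barrier less 2.7 kcal/mol, margin 1.1 kcal/mol: enough in at least four of five counted steps. 53.6 kcal/mol less 2.7 kcal/mol leaves 50.9 kcal/mol; computed: 50.8 kcal/mol; the gap, 0.1 kcal/mol, lies inside the margin.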